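Start with the bonds that have to be made and broken, and read them off the drawing: `O=[C:4]=[CH2:1].CCO[CH:7]=[CH2:6]>>CCO[C@@H:7]1[C:4](=O)[CH2:1][CH2:6]1`. As drawn, from left to right, this step is a [2+2] cycloaddition of a ketene with an alkene to a cyclobutanone. What do you have on the left? The ketene is the methylene carbon C1, doubly bonded to C4, which is doubly bonded to oxygen. In its partner, C6 is a methylene end, and C7 carries one hydrogen and an ethoxy group. Which bonds form? Two: C1-C6 joins the two methylene ends, and C4-C7 joins the ketene's carbonyl carbon to the carbon with the ethoxy group. What of the old double bonds? C1-C4 drops to a single bond, and C7-C6 drops to a single bond. New in the product is a four-membered carbon ring, with C4 as its ketone carbon and the ethoxy group on C7. On geometries from B3LYP-D3(BJ)/def2-SVP throughout: electronic energies in the gas phase, with barriers from the separated molecules. Between M06-2X/def2-TZVP and ωB97M-V/def2-TZVP this step's barrier moves by -0.2 kcal/mol: from 38.0 kcal/mol to 37.8 kcal/mol. The class's own record, 80 steps computed alike: a median move of 0.0 kcal/mol, eight of ten from -0.7 kcal/mol to +0.5 kcal/mol: this step lies inside that span. At 0.0 kcal/mol the class's median move adds little, so the allowance matters most; the class's median added to the barrier at M06-2X/def2-TZVP estimates the barrier at ωB97M-V/def2-TZVP for a next step computed alike, 0.7 kcal/mol being the allowance: for eight of ten or more of the counted steps the allowance was enough. With nothing added this step's barriers at M06-2X/def2-TZVP and at ωB97M-V/def2-TZVP lie 0.2 kcal/mol apart; after the median is added the sum, 38.0 kcal/mol, stands 0.2 kcal/mol away, within the allowance. This step is one of the 80 steps counted.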